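The bonds to be made and broken are named by the labels of the reaction as drawn, `[H]/[C-:8]=[N+:7](\N)C(N)=O.[CH4:2]>>NC(=O)[N:7](N)[CH2:8][CH3:2]`: C8-H2 and C8-C2 form, and C2-H2 breaks. A class means here the same pattern of bonds that form, break or change their order, between the same elements; its members are steps of two public data sets, computed anew. The partner that supplies C2 and H2 is methane, a single carbon with four hydrogens and no other group. H2 is one of those four hydrogens, and the three others stay on C2 through the step. The partner that supplies C8 and N7 is a neutral molecule with two formal charges on neighbouring atoms. C8 bears one hydrogen and the formal negative charge, and a double bond joins it to N7, which bears the formal positive charge. Besides C8, N7 carries two substituents: an amino group, through a nitrogen-nitrogen bond, and a carbonyl carbon, which bears the oxygen and a second amino group. Four atoms are named: C8, N7 and C2 by their labels, and H2 after the carbon it starts on. Every other atom keeps its drawn neighbours on both sides of the arrow. Two molecules enter, one leaves, and no atom is lost. Both new bonds end at C8: this carbon enters between C2 and H2, two atoms bonded to each other in methane. C8-N7 drops to a single bond in the same step. At the saddle point, three of the four named atoms, C8, C2 and H2, form a ring, and C8-N7 lies outside it. What is new in the product is an ethyl group on N7: C8 now bears two hydrogens, the former H2 among them, and the methyl group of C2, while both formal charges are gone and N7 has three single bonds. The geometries come from B3LYP-D3(BJ)/def2-SVP; the barriers, electronic energies in the gas phase, count from the separated molecules. The barrier of this step: 25.8 kcal/mol at M06-2X/def2-TZVP; 27.0 kcal/mol at ωB97M-V/def2-TZVP; the move, +1.2 kcal/mol. That move has a median of +1.0 kcal/mol in its class (48 steps computed alike) and runs from +0.1 kcal/mol to +1.9 kcal/mol in eight of ten: this step lies inside that span. Add the class's median to a barrier at M06-2X/def2-TZVP: in eight of ten or more of these steps the sum lay within 0.9 kcal/mol of the barrier at ωB97M-V/def2-TZVP; on a next step of the class allow for as much. For this step the sum is 26.8 kcal/mol and the barrier at ωB97M-V/def2-TZVP 27.0 kcal/mol: 0.2 kcal/mol apart, within the allowance; taken as it is, the barrier at M06-2X/def2-TZVP misses that at ωB97M-V/def2-TZVP by 1.2 kcal/mol; this step is one of the 48 steps counted.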